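`N#C[C:9]1(C#N)[CH2:8][N:7]1c1ccco1`

Two bonds are at stake, C9-C8 and N7-C8, in the step drawn as `N#C[C:9]1(C#N)[CH2:8][N:7]1c1ccco1>>N#C[C-:9](C#N)[N+:7](c1ccco1)=[CH2:8]`. C9-C8 breaks, and N7-C8 gains double-bond character.

The step drawn here, read from left to right, is a ring opening of an aziridine to an azomethine ylide.

Which groups sit on the reacting atoms? The reactant `N#C[C:9]1(C#N)[CH2:8][N:7]1c1ccco1` holds a three-membered ring. C9 carries two cyano groups, C8 is a methylene end, and N7 carries a furan ring. Once the ring has opened, the drawing puts a positive formal charge on N7 and a negative formal charge on C9. The furan ring and both cyano groups stay as they are drawn.

This leaves three questions about the saddle point. How far has C9-C8 stretched by then? How much double-bond character has N7-C8 taken on? And does the negative charge drawn on C9 appear at that point, or does it arrive only in the product?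

Start with the distance. Along the path the optimised structures have a C9-C8 distance of 1.51 Å at the reactant end of the path and a C9-C8 distance of 2.01 Å at the transition state.

A distance leaves the bond orders open, so how far has each bond come in that sense? By bond order is meant the Wiberg bond order in the IAO basis, by charge the IAO charge, at B3LYP-D3(BJ)/def2-SVP. The calculation finds a bond order of 0.51 for C9-C8 at the transition state and a bond order of 1.21 for N7-C8. C9-C8 has made 57% of its change in bond order.

Where, then, does this point stand between reactant and product? The transition state is central. Is there any pause on the way? The path runs in one stage.

Now the charge drawn on C9. Has it begun to show at the saddle point? The path has C9 with a charge of 0.04 e at the reactant end of the path and C9 with a charge of -0.04 e at the transition state. The other end of the breaking bond, the methylene carbon, shows C8 with a charge of -0.12 e at the reactant end of the path and C8 with a charge of -0.09 e at the transition state.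

How high is the climb to this point, and how much does the number depend on the method? Barriers are counted from the reactant at its lowest located minimum; unless something else is named they are given in electronic energy, in the gas phase, at ωB97X-D/def2-TZVP//B3LYP-D3(BJ)/def2-SVP. The barrier in electronic energy above the reactant at its lowest located minimum in the gas phase, always with the saddle point and the minima on both sides as optimised at B3LYP-D3(BJ)/def2-SVP, comes to 26.7 kcal/mol at B3LYP-D3(BJ)/def2-SVP, 35.8 kcal/mol at M06-2X/6-31G(d), 30.7 kcal/mol at PBE0-D3(BJ)/def2-TZVP, 32.5 kcal/mol at ωB97X-D/6-311+G(d,p) and 32.5 kcal/mol at ωB97X-D/def2-TZVP.

The product carries formal charges on two atoms. Does a continuum around the molecule move the barrier? Going from the gas phase to the SMD (solvation model based on density) continuum model of acetonitrile at B3LYP-D3(BJ)/def2-SVP, in electronic energy, lowers the barrier, counted from the reactant at its lowest located minimum, by 2.4 kcal/mol. Going from the gas phase to the SMD (solvation model based on density) continuum model of toluene at B3LYP-D3(BJ)/def2-SVP, in electronic energy, lowers the barrier, counted from the reactant at its lowest located minimum, by 1.4 kcal/mol.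

Where does the step end, once the ring is open? The computed balance between the two sides is a 7.5 kcal/mol reaction energy in electronic energy between the separate, relaxed molecules of the two sides at ωB97X-D/def2-TZVP//B3LYP-D3(BJ)/def2-SVP in the gas phase.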